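Look at the groups on the reacting atoms in the reaction as drawn: `C[Se@:8](=[O:7])[C:2](C)(c1ccc([N+](=O)[O-])cc1)[CH3:3]>>C[Se:8][OH:7].C[C:2](c1ccc([N+](=O)[O-])cc1)=[CH2:3]`. The step drawn here, read from left to right, is a selenoxide syn elimination.

What sits on Se8? A methyl group, the oxygen O7 on a double bond, and the carbon C2, and the drawing gives this selenium a defined configuration. What sits on C2, the neighbour? Three carbon substituents: a plain methyl group, the methyl carbon C3, and a benzene ring with a nitro group opposite the ring carbon bonded to C2. With Se8 that makes four bonds at C2, and none of them goes to hydrogen. C3 bears three hydrogens, and H3 names the one that moves.

The left side is one molecule and the right side holds two. Which bond separates them? C2-Se8 breaks. And where does H3 end up? H3-C3 breaks and H3-O7 forms, which places on oxygen a hydrogen that started on carbon. Se8-O7 drops to a single bond, and C3-C2 rises to a double bond. At the saddle point the reacting atoms C2, C3, H3, O7 and Se8 form a ring of five atoms.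

What is new on the right? Se8 now bears a hydroxyl oxygen beside its methyl group, and the new alkene has C3 as a methylene end.

The class here is one where one molecule passes through the saddle point; the barriers stand above the reactant at its lowest located minimum, and B3LYP-D3(BJ)/def2-SVP, gas phase, supplied energies, geometries and harmonic frequencies. At absolute zero the vibrations still hold energy, the zero-point energy; its change up to the saddle point corrects the electronic barrier. A barrier of 11.0 kcal/mol with zero-point energy stands beside this step's electronic barrier of 14.1 kcal/mol: the correction is -3.1 kcal/mol. -3.6 kcal/mol is the median correction over 158 of the class's steps, and -3.9 kcal/mol to -3.1 kcal/mol holds four in five of them; the step told here lies at the upper end of that range. The rule to carry over: electronic barrier less 3.6 kcal/mol gives the barrier with zero-point energy, within 0.5 kcal/mol for at least four in five counted steps. On this step the rule predicts 10.5 kcal/mol, the calculation finds 11.0 kcal/mol, 0.5 kcal/mol away, inside the margin. On the same geometries the more reliable ωB97M-V/def2-TZVP gives this step an electronic barrier of 24.5 kcal/mol.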